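In `C[O:9][C:1][CH3:7]>>C[O:9][CH:1]=[CH2:7]`, H7-C1 has to form and H7-C7 has to break. The step drawn here, read from left to right, is a 1,2-shift of hydrogen in a singlet carbene. The drawing places H7 on C7, the methyl carbon, and C7 is bonded directly to C1, so the hydrogen travels between two neighbouring atoms. C1 also carries O9, the oxygen of the methoxy group, and C1-O9 is drawn as a single bond on both sides. C7-C1 rises to a double bond in the same step, and H7 ends on C1.

What does this leave open? How long are the two bonds to H7 at the saddle point, and how far has each changed there? What happens to the heavy-atom bonds at C1? Which way does charge shift as H7 moves across? How high is the barrier, and where does the step end?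

The optimised saddle point has lengths of 1.31 Å for H7-C1 and 1.34 Å for H7-C7 at the transition state. For comparison, the breaking bond starts from an H7-C7 distance of 1.11 Å at the reactant end of the path, and the forming bond ends at an H7-C1 distance of 1.09 Å at the product end of the path. The bond orders are of Wiberg's kind, in the IAO basis and the charges are IAO charges, at B3LYP-D3(BJ)/def2-SVP. The calculation assigns an H7-C1 bond order of 0.46 at the transition state and an H7-C7 bond order of 0.45. The heavy-atom bonds at C1 stand at a C7-C1 bond order of 1.48 and a C1-O9 bond order of 1.21. In terms of progress, H7-C1 has covered 48% of the way to its product bond order, and H7-C7 has covered 51% of the way to its product bond order. On average the two forming and breaking bonds stand at 50% of their change in bond order, and the saddle point is central. Along the reaction coordinate, the path runs in one stage.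

The charges come next. The migrating atom appears as H7 with a charge of 0.15 e at the reactant end of the path and as H7 with a charge of 0.23 e at the transition state. The atom it leaves appears as C7 with a charge of -0.43 e at the reactant end of the path and as C7 with a charge of -0.34 e at the transition state. The atom it approaches appears as C1 with a charge of 0.00 e at the reactant end of the path and as C1 with a charge of -0.09 e at the transition state.

What remains is the energy of the step. Unless something else is named, an energy here is a free energy (harmonic, 1 M) at ωB97M-V/def2-TZVP on geometries from B3LYP-D3(BJ)/def2-SVP in the gas phase, and a barrier is counted from the reactant at its lowest located minimum. The calculation gives a barrier in free energy (harmonic, 1 M) above the reactant at its lowest located minimum at ωB97M-V/def2-TZVP//B3LYP-D3(BJ)/def2-SVP in the gas phase that comes to 22.8 kcal/mol. Does the barrier move in a continuum medium? Going from the gas phase to the SMD (solvation model based on density) continuum model of acetonitrile at B3LYP-D3(BJ)/def2-SVP, in electronic energy, moves the barrier, counted from the reactant at its lowest located minimum, by 0.7 kcal/mol, which counts as about the same. The whole step comes out with a reaction energy in free energy (harmonic, 1 M) between the separate, relaxed molecules of the two sides at ωB97M-V/def2-TZVP//B3LYP-D3(BJ)/def2-SVP in the gas phase that comes to -43.4 kcal/mol.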